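Faced with `c1ccc(S[C:1]([CH:3]=[CH2:7])=[CH2:4])cc1.N#C[C:5]#[CH:8]>>N#C[C:5]1=[CH:8][CH2:7][CH:3]=[C:1](Sc2ccccc2)[CH2:4]1`, the forecaster thought that the sulfur group on C1 and the cyano group on C5 should suit each other. As drawn, from left to right, this step is a Diels-Alder reaction with an alkyne as the dienophile. Partner A is `[CH2:7]=[CH:3][C:1](=[CH2:4])Sc1ccccc1`, which bears C1, C3, C4 and C7, and partner B is `[CH:8]#[C:5]C#N`, which bears C5 and C8. Drawn out, C7 must bond to C8 and C4 must bond to C5, and the new ring holds six atoms.

What has to be known about this step? Three things: how high the climb is, how long the two new bonds are at its top, and what the top looks like. Each of them can be reasoned about from the drawing alone, and each reasoning then needs testing.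

Take the height. The forecaster reasoned that the sulfur would raise the filled frontier orbital of partner A and that the cyano group would lower the empty orbital of partner B. It reasoned that this matching should bring the barrier below that of a pair lacking both groups. The forecaster argued that an alkyne should be a somewhat poorer partner than an alkene. The orientation mattered as well. The forecaster judged that C4 would be the end most enriched by the sulfur. It reasoned that C5 would carry the smaller coefficient of the two alkyne carbons. That pairing should be the less favourable one, and the forecaster expected this path to cost somewhat more than its regioisomeric alternative. The forecaster concluded with one definite figure for the barrier.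

Now the lengths. The forecaster reasoned that C8 would be the most electrophilic atom, so C7-C8 should be the shorter bond. It reasoned that the carbon bearing the cyano group would be less electron-poor at that site, and that C4-C5 should be the longer bond. It guessed a definite length for each. The forecaster concluded that the transition state would be central, with both distances still long.

So how high is the climb? Energies are given in electronic energy at PBE0-D3(BJ)/def2-TZVP//B3LYP-D3(BJ)/def2-SVP in the gas phase and a barrier is counted from the separated molecules, unless something else is named. What is spent on the partners, and what comes back between them? The 15.1 kcal/mol of electronic energy to distort partner A, the 11.8 kcal/mol of electronic energy to distort partner B and the electronic interaction energy of -14.7 kcal/mol between them add up to the barrier of 12.2 kcal/mol in electronic energy above the separated molecules at B3LYP-D3(BJ)/def2-SVP in the gas phase. The figure to test is a 12.0 kcal/mol barrier at PBE0-D3(BJ)/def2-TZVP//B3LYP-D3(BJ)/def2-SVP in the gas phase, in electronic energy, above the separated molecules. The blind forecast of 19.0 kcal/mol for the barrier in electronic energy above the separated molecules at PBE0-D3(BJ)/def2-TZVP//B3LYP-D3(BJ)/def2-SVP in the gas phase came out 7.0 kcal/mol too high. And where does the path end? It arrives at a reaction energy of -75.6 kcal/mol at PBE0-D3(BJ)/def2-TZVP//B3LYP-D3(BJ)/def2-SVP in the gas phase, in electronic energy, between the separate, relaxed molecules of the two sides.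

What kind of point stands at the top? The optimised structure there has a single imaginary frequency of 456i cm-1. Along the path the bonds change in one stage. How long is each new bond at that point? The calculation has C7-C8 measuring 2.17 Å at the transition state. The forecast of 2.14 Å for C7-C8 came out 0.03 Å too short, which counts as a hit. The other new bond stands at C4-C5 measuring 2.46 Å. The forecast of 2.38 Å for C4-C5 came out 0.08 Å too short, which counts as a hit. For scale, the ring closes with C7-C8 measuring 1.50 Å at the product end of the path and C4-C5 measuring 1.51 Å. Which motion carries the crossing? C7-C8 makes up 60% of the stretching of the two forming bonds in the imaginary mode, and C4-C5 makes up 40% of the stretching of the two forming bonds in the imaginary mode.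

Distances alone leave the look of the top open, and a second measure is needed. By bond order is meant the Wiberg bond order in the IAO basis, by charge the IAO charge, at B3LYP-D3(BJ)/def2-SVP. The saddle point has C7-C8 with a bond order of 0.35 at the transition state and C4-C5 with a bond order of 0.21. In the frame of partner A, the same structure has C3-C1 with a bond order of 1.27, C7-C3 with a bond order of 1.55 and C1-C4 with a bond order of 1.57. In partner B it has C8-C5 with a bond order of 2.39. How evenly do the two new bonds share the work? The calculation assigns a synchronicity of 0.78 at the transition state. C7-C8 has made 33% of its change in bond order at the transition state, and C4-C5 has made 21% of its change in bond order. On average the two forming bonds stand at 27% of their change in bond order. The blind forecast that the transition state would be central does not hold: the saddle point is early. With the geometries unchanged, a better level, ωB97M-V/def2-TZVP, gives this step a barrier of 18.3 kcal/mol and a reaction energy of -69.8 kcal/mol.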